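In `Fc1c(F)c(F)c([C:3]([CH:2]=[C:7]=[O:6])=[O:1])c(F)c1F.C[C:4]#[CH:5]>>C[c:4]1[c:7](=[O:6])[cH:2][c:3](-c2c(F)c(F)c(F)c(F)c2F)[o:1][cH:5]1`, two bonds have to be made, O1-C5 and C7-C4, and no bond has to be broken outright; every other change is a change of bond order. The ketene partner, `[O:6]=[C:7]=[CH:2][C:3](=[O:1])c1c(F)c(F)c(F)c(F)c1F`, holds the chain O1, C3, C2, C7, with O1 doubly bonded to C3, C3 singly bonded to C2 and C2 doubly bonded to C7. C3 also bears the pentafluorophenyl ring, C2 bears one hydrogen, and O6 stands doubly bonded on C7. The other partner, `[CH:5]#[C:4]C`, offers C4 and C5 as the two ends of its triple bond. C4 carries the methyl group and C5 carries the terminal hydrogen, so the two ends differ and the drawing fixes which goes where: C5 goes to the oxygen O1, and C4 goes to the carbon C7.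

The chain supplies four ring atoms and the triple bond two, so the product `C[c:4]1[cH:5][o:1][c:3](-c2c(F)c(F)c(F)c(F)c2F)[cH:2][c:7]1=[O:6]` has a six-membered ring, running O1, C3, C2, C7, C4, C5 and back to O1. Around that ring the bonds of the chain are redrawn. O1-C3 drops to a single bond. C3-C2 rises to a double bond. C2-C7 drops to a single bond. C5-C4 drops to a double bond. O6 stands on C7 as a carbonyl oxygen in the product, outside the ring. C2 and C5 each keep their one hydrogen, and the product holds every atom of the two partners. The structures give the connectivity and the count of new bonds; the height of the saddle point between them is a matter for the calculation.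

No structure was relaxed in a solvent: each number there rests on single points at the gas-phase geometries and is set against the gas phase; energies are electronic, at B3LYP-D3(BJ)/def2-SVP, the barrier counted from the complex of the two partners; 0.5 kcal/mol or less counts as about the same.

The calculation finds a barrier of 20.4 kcal/mol in the gas phase for this step.

With the conductor-like model, acetonitrile raises the barrier by 1.7 kcal/mol; toluene raises it by 0.9 kcal/mol.

With SMD, acetonitrile raises the barrier by 2.0 kcal/mol; toluene raises it by 0.9 kcal/mol.

The conductor-like model and SMD lie within 0.5 kcal/mol of each other in the barrier, for each solvent.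

The charges are IAO charges.

The labelled atoms are O1, C2, C3, O6 and C7 of the ketene partner and C4 and C5 of the triple bond as drawn, and the bonds that change at them are O1-C5, C7-C4, C3-C2, O1-C3, C2-C7, C5-C4 and O6-C7.

At the transition state the labelled atoms bear 0.20 e less charge, signs aside, than at the reactant end of the path.

In every 100 steps computed alike whose labelled atoms bear over 0.10 e less charge, signs aside, at the transition state, acetonitrile in the conductor-like model lowers the barrier in 31, raises it in 34 and leaves it about the same in 35: this step belongs to the 34 with the higher barrier; in SMD acetonitrile raises this step's barrier.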